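I start with what hangs on the ring in `C[C@H:4]1[CH2:2][C:7](C2CCC2)=[N:1]1>>C/[CH:4]=[N:1]\[C:7](C1CCC1)=[CH2:2]`. The left-hand structure is a four-membered ring of three carbons and one nitrogen. C4 carries a methyl group and one hydrogen, and it is the one stereocentre of the ring. C2 is a plain methylene with two hydrogens. C7 carries a cyclobutyl group and no hydrogen, and it is joined to N1 by the one double bond of the ring. N1 has no hydrogen and stands between C7 and C4. C2 in turn stands between C4 and C7, so the methyl group and the cyclobutyl group sit on the two ring carbons next to the methylene.

Now read across to the right-hand structure. The ring has gone and an open chain stands in its place, with the same atoms and one molecule on each side. The chain runs from the methyl group through C4, N1 and C7 to C2, which is now the methylene end. The cyclobutyl group stays on C7, and the methyl group and the hydrogen stay on C4. On the right C4 is no longer a stereocentre.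

Four bonds change as drawn. C2-C4, which joins the two ring carbons that carry hydrogen, breaks. C2-C7 rises to a double bond. N1-C4 rises to a double bond. C7-N1 drops to a single bond. The chain thus holds two double bonds with a single bond between them, and the step is a ring opening. How high is the climb to open this ring?

Energies are electronic, at B3LYP-D3(BJ)/def2-SVP; the barrier is counted from the minimum at the reactant end of the path; each number in a solvent rests on single points at the gas-phase geometries and is set against the gas phase; 0.5 kcal/mol or less counts as about the same. For this ring opening the calculation finds a barrier of 38.4 kcal/mol in the gas phase. In the conductor-like model acetonitrile raises the barrier by 0.7 kcal/mol and toluene raises it by 0.4 kcal/mol: the second counts as about the same as in the gas phase. In SMD acetonitrile raises the barrier by 1.5 kcal/mol and toluene raises it by 1.0 kcal/mol. The two continuum models part most for acetonitrile: SMD gives a barrier 0.8 kcal/mol higher than the conductor-like model. The charges are IAO charges. The labelled atoms are N1, C2, C4 and C7, all members of the ring as drawn on the left, and at them C2-C4 breaks, C2-C7 and N1-C4 rise to double bonds, and C7-N1 drops to a single bond. Signs aside, the labelled atoms bear 0.12 e more charge at the transition state than at the reactant end of the path. In every 100 steps computed alike whose labelled atoms bear over 0.10 e more charge, signs aside, at the transition state, acetonitrile in the conductor-like model lowers the barrier in 64, raises it in 16 and leaves it about the same in 20: this step belongs to the 16 with the higher barrier; in SMD acetonitrile raises this step's barrier.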